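Which bonds have to be made and broken in `c1ccc([C:2]2=[C:5](C3CCC3)[C:10](=[O:6])[C:3](=[O:1])[O:8]2)cc1>>[O+:1]#[C-:3].c1ccc([C:2](=[O:8])[C:5](C2CCC2)=[C:10]=[O:6])cc1`?

The step drawn here, read from left to right, is a loss of carbon monoxide from a furan-2,3-dione to an alpha-oxoketene.

Two bonds have to break, O8-C3 and C3-C10, and the drawing shows no new bond between atoms that were apart. Both broken bonds end at C3, the one ring atom that leaves.

What is the reactant? The molecule `[O:1]=[C:3]1[O:8][C:2](c2ccccc2)=[C:5](C2CCC2)[C:10]1=[O:6]` is a five-membered ring of C2, C5, C10, C3 and O8, with O8 as its one ring oxygen. C3 stands between O8 and C10 and carries O1 as a carbonyl oxygen; C10 carries O6 in the same way. C2 and C5 share the ring's double bond.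

What sits on those two remaining ring carbons? C2 bears a phenyl ring, and C5 bears a cyclobutyl ring, attached through one of its carbons. Neither C2 nor C5 carries a hydrogen.

What leaves? C3 departs with O1 as `[C-:3]#[O+:1]`, and C3-O1 rises to a triple bond, drawn with a formal plus charge on O1 and a formal minus charge on C3.

What becomes of the other ring atoms? The ring opens to the chain of `[O:6]=[C:10]=[C:5]([C:2](=[O:8])c1ccccc1)C1CCC1`, which runs O8, C2, C5, C10, O6. O8 now has C2 as its one neighbour, and O8-C2 rises to a double bond. C5-C2 drops to a single bond. C10-C5 rises to a double bond, which gives C10 double bonds to both of its neighbours.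

A solvent model enters by single points alone, on the geometries optimised in the gas phase; every barrier here is an electronic energy at B3LYP-D3(BJ)/def2-SVP; the zero of every barrier is the reactant at its lowest located minimum.

This step's barrier stands at 37.1 kcal/mol in a conductor-like polarizable continuum model of acetonitrile and at 38.3 kcal/mol in the SMD (solvation model based on density) continuum model of acetonitrile, a shift of +1.2 kcal/mol with the change of model.

Across the 368 steps counted in this class, the median shift of the barrier is +1.2 kcal/mol; eight of ten lie between +0.9 kcal/mol and +1.5 kcal/mol; this step is one of the counted; it lies within that span.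

For a further step that belongs to this class, the barrier in the SMD model of acetonitrile is estimated as the one in the conductor-like model of acetonitrile plus 1.2 kcal/mol; the margin that goes with the estimate is 0.3 kcal/mol (so far does the span reach from its median); the margin tells how well the one model's barrier can stand in for the other's, nothing on either model's accuracy.

For the step at hand, 37.1 kcal/mol plus 1.2 kcal/mol gives 38.3 kcal/mol, the very value computed in the SMD model of acetonitrile, to the tenth; with nothing added the gap would be 1.2 kcal/mol.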